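At the reactant end of the path every bond stands as drawn, and the whole step is `C[C@:5]1(c2ccccc2F)[CH2:7][C:1](=O)[O:4]1>>C[C:5](c1ccccc1F)=[CH2:7].O=[C:1]=[O:4]`. The step drawn here, read from left to right, is a loss of carbon dioxide from a beta-lactone ([2+2] cycloreversion to an alkene). The reactant `C[C@:5]1(c2ccccc2F)[CH2:7][C:1](=O)[O:4]1` is a beta-lactone: a four-membered ring of three carbons and one oxygen, with a carbonyl group as part of the ring. Going round that ring from the carbon that carries no hydrogen, C5 is bonded to the methylene carbon C7, C7 to the carbonyl carbon C1, C1 to the ring oxygen O4, and O4 back to C5. Outside the ring, C5 bears a methyl group and an aryl group. The aryl group is a benzene ring with fluorine on the carbon next to the one bonded to C5, and it is the same on both sides of the arrow. C5 has four different neighbours, the methyl carbon, the aryl carbon, C7 and O4, and it is a stereocentre as drawn. C7 bears two hydrogens besides its two ring bonds. C1 bears the unlabelled carbonyl oxygen besides its two ring bonds, and O4 has its two ring bonds alone.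

Two bonds break: C7-C1 breaks, and C5-O4 breaks. These two ring bonds share no atom. The other two ring bonds stay in place: C7-C5 rises to a double bond, and O4-C1 rises to a double bond. No bond forms between atoms that were apart in the reactant. The ring therefore comes apart into two molecules. One is the alkene `[CH2:7]=[C:5](C)c1ccccc1F`, in which C5 and C7 are the two alkene carbons. C5 there has three neighbours, the methyl carbon, the aryl carbon and C7, and C7 is a methylene end. The other is carbon dioxide, `O=[C:1]=[O:4]`, in which C1 carries O4 and the former carbonyl oxygen, each by a double bond. The methyl group, the aryl group and the two hydrogens on C7 stay on their carbons throughout the step as drawn.

Counted from the minimum at the reactant end of the path, the energies are electronic, at B3LYP-D3(BJ)/def2-SVP in the gas phase; how far a bond has come is measured by the share made of its change in Wiberg bond order from end to end of the path. This step's barrier is 33.1 kcal/mol and its reaction energy -11.3 kcal/mol. The saddle point has C7-C1 at 1.69 Å (bond order 0.68) and C5-O4 at 2.29 Å (bond order 0.14). On the mean the two breaking bonds have come 57% of their way at the saddle point; the 142 steps of its class computed alike show a median of 59%, eight of ten between 57% and 60%: this step lies at the lower edge of that span, within a point of its end. Up to a reaction energy of -14.7 kcal/mol, their median, these steps make up the more downhill half, with saddle points at a median of 59%; the other half at 59%: within a point of each other: in this class the two halves do not part; this step is of the less downhill half. Its class beside two others computed alike, in the order of their median reaction energies; each gives that median and the median of how far the bonds have come at the saddle points: 120 steps of the kind an epoxidation of an alkene by a peracid (the Prilezhaev reaction): -52.6 kcal/mol, 28%; this step's own class, 142 steps: -14.7 kcal/mol, 59%; 42 steps of the kind a Chugaev elimination: +2.6 kcal/mol, 45%. In 0 of every 100 steps of this step's class the bond that stands in C7-C1's place is further along at the saddle point than the one in C5-O4's, in 98 the other way round; in 2 the two are level or no call can be made; in this step C5-O4 is the further along. Eight of ten or more of the steps of this step's class keep within 2 points of its median; allow for as much on a next step of the class.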